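We begin with a first impression at the board: the forecaster thought the two molecules were poorly matched and essentially unactivated. Let us write the step down: `COC/[CH:1]=[CH:8]/[CH:2]=[CH2:4].FC[CH:3]=[O:7]>>COC[C@H:1]1[CH:8]=[CH:2][CH2:4][C@@H:3](CF)[O:7]1`. The step drawn here, read from left to right, is a hetero-Diels-Alder reaction of a diene with a heterodienophile. Partner A is `[CH2:4]=[CH:2]/[CH:8]=[CH:1]/COC`, which bears C1, C2, C4 and C8, and partner B is `[O:7]=[CH:3]CF`, which bears C3 and O7.

Reading the drawing, we see that C4-C3 and C1-O7 form and that a six-membered ring containing O7 closes. C3-O7 drops to a single bond, C8-C1 and C4-C2 drop to single bonds, and C2-C8 rises to a double bond. C1 carries the methoxymethyl group, and C3 carries the fluoromethyl group.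

The forecaster reasoned that the fluoromethyl group would pull electron density from C3 and make that carbon more electrophilic. It judged this pull to be the main help available to the reaction. The forecaster expected C4 to reach toward C3 well ahead of O7 closing onto C1. The forecaster argued that the oxygen lone pair would be a poor partner for C1, and it argued that the substituent on C1 would resist approach. The forecaster expected the C1-O7 distance at the saddle point to be much longer than C4-C3. The forecaster judged the transition state central overall because one bond would be fairly advanced and the other barely begun. The forecaster reasoned that an uncatalysed addition to an aldehyde would need an appreciable electronic barrier. It thought that two molecules becoming one would add an entropic penalty to the free energy.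

Now we go to the optimised saddle point. The path runs in one stage. For the carbon-carbon contact, the optimised structure has C4-C3 at 2.01 Å at the transition state. The forecast of 2.05 Å for C4-C3 proved 0.04 Å too long, which counts as a hit. Turning to the carbon-oxygen contact, the calculation has C1-O7 at 2.12 Å. The forecast of 2.45 Å for C1-O7 proved 0.33 Å too long. In the closed ring we reach C4-C3 at 1.54 Å at the product end of the path and C1-O7 at 1.43 Å.

How far have the bonds come? By bond order is meant the Wiberg bond order in the IAO basis, by charge the IAO charge. The saddle point carries a C4-C3 bond order of 0.48 at the transition state and a C1-O7 bond order of 0.29. Around the ring we find a C2-C8 bond order of 1.41, a C4-C2 bond order of 1.40 and a C8-C1 bond order of 1.47. The carbonyl bond comes with a C3-O7 bond order of 1.44. C4-C3 has covered 48% of the way to its product bond order, and C1-O7 has covered 31% of the way to its product bond order. On average the two forming bonds stand at 40% of their change in bond order. At the transition state, C1-O7 is less advanced than C4-C3. The blind forecast that the transition state would be central does not hold: the transition state is early.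

Which pair of frontier orbitals sits closer? The gap from the HOMO of partner A to the LUMO of partner B at B3LYP-D3(BJ)/def2-SVP, 5.0 eV, is smaller than the gap from the HOMO of partner B to the LUMO of partner A at B3LYP-D3(BJ)/def2-SVP, 6.6 eV. And where does charge go? Partner A has given up 0.25 e of charge at the transition state, and partner B has taken up 0.25 e of charge at the transition state.

That leaves the energies. What follows is free energy (harmonic, 1 M) at B3LYP-D3(BJ)/def2-SVP in the gas phase, with each barrier counted from the separated molecules, wherever nothing else is named. The step as a whole comes with a -12.5 kcal/mol reaction energy in free energy (harmonic, 1 M) between the separate, relaxed molecules of the two sides at B3LYP-D3(BJ)/def2-SVP in the gas phase. What does it cost to reach the saddle point? The 24.2 kcal/mol of electronic energy to distort partner A, the 14.2 kcal/mol of electronic energy to distort partner B and the electronic interaction energy of -27.0 kcal/mol between them add up to the barrier of 11.4 kcal/mol in electronic energy above the separated molecules at B3LYP-D3(BJ)/def2-SVP in the gas phase. Recomputing on the same geometries gives a 31.1 kcal/mol barrier in free energy (harmonic, 1 M) above the separated molecules at M06-2X/6-311+G(d,p)//B3LYP-D3(BJ)/def2-SVP in the gas phase. A further recomputation gives a 33.0 kcal/mol barrier in free energy (harmonic, 1 M) above the separated molecules at ωB97M-V/def2-TZVP//B3LYP-D3(BJ)/def2-SVP in the gas phase. Finally, the saddle point on our reference footing carries a 26.3 kcal/mol barrier in free energy (harmonic, 1 M) above the separated molecules at B3LYP-D3(BJ)/def2-SVP in the gas phase. The blind forecast of 30.0 kcal/mol for the barrier in free energy (harmonic, 1 M) above the separated molecules at B3LYP-D3(BJ)/def2-SVP in the gas phase proved 3.7 kcal/mol too high.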